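In `C[S@:3]([CH2:2][C:8](Cl)=[CH2:4])=[O:5]>>C[S:3][O:5][CH2:4][C:8](Cl)=[CH2:2]` the bond C4-O5 has to be made and the bond C2-S3 has to be broken. As drawn, from left to right, this step is a [2,3]-sigmatropic rearrangement of an allylic sulfoxide or selenoxide (the Mislow-Evans type).

Read along the chain: sulfur S3 carries a methyl group, the oxygen O5 and the methylene C2; C2 is joined to C8, which bears the chlorine and ends in the methylene C4. On the right, O5 stands between S3 and C4, C8-C2 rises to a double bond, C4-C8 drops to a single bond and S3-O5 drops to a single bond.

Where does the path come from? The saddle point and the minima on both sides were optimised at B3LYP-D3(BJ)/def2-SVP in gas phase, and at the saddle point the reacting atoms form a ring of five atoms. Every other level here is a single point on those structures.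

Two questions stay open. How high is the barrier on these structures, and how far does that number differ from level to level?

Unless the sentence names something else, read every energy as electronic energy at B3LYP-D3(BJ)/def2-SVP in the gas phase and every barrier as measured from the reactant at its lowest located minimum. The calculation gives the step a barrier that comes to 13.7 kcal/mol in electronic energy above the reactant at its lowest located minimum at B3LYP-D3(BJ)/def2-SVP in the gas phase. Its end points carry a -9.3 kcal/mol reaction energy in electronic energy between the reactant and the product, each at its lowest located minimum at B3LYP-D3(BJ)/def2-SVP in the gas phase.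

What comes from the same functional on another basis set? The step now shows a barrier that comes to 20.8 kcal/mol in electronic energy above the reactant at its lowest located minimum at B3LYP-D3(BJ)/def2-TZVP//B3LYP-D3(BJ)/def2-SVP in the gas phase. The end points stand at a 3.1 kcal/mol reaction energy in electronic energy between the reactant and the product, each at its lowest located minimum at B3LYP-D3(BJ)/def2-TZVP//B3LYP-D3(BJ)/def2-SVP in the gas phase. With B3LYP-D3(BJ)/def2-SVP as the reference, B3LYP-D3(BJ)/def2-TZVP//B3LYP-D3(BJ)/def2-SVP gives a barrier, counted from the reactant at its lowest located minimum, that is 7.1 kcal/mol higher, in electronic energy in the gas phase.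

And a different functional on that basis set? This single point yields a barrier that comes to 24.1 kcal/mol in electronic energy above the reactant at its lowest located minimum at PBE0-D3(BJ)/def2-TZVP//B3LYP-D3(BJ)/def2-SVP in the gas phase. For the end points it yields a 4.3 kcal/mol reaction energy in electronic energy between the reactant and the product, each at its lowest located minimum at PBE0-D3(BJ)/def2-TZVP//B3LYP-D3(BJ)/def2-SVP in the gas phase. With B3LYP-D3(BJ)/def2-SVP as the reference, PBE0-D3(BJ)/def2-TZVP//B3LYP-D3(BJ)/def2-SVP gives a barrier, counted from the reactant at its lowest located minimum, that is 10.4 kcal/mol higher, in electronic energy in the gas phase.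

Two levels remain, each with a functional and a basis set of its own. What does the single point at M06-2X/6-31G(d) give? The computed step has a barrier that comes to 20.9 kcal/mol in electronic energy above the reactant at its lowest located minimum at M06-2X/6-31G(d)//B3LYP-D3(BJ)/def2-SVP in the gas phase. Its end points come out with a -11.0 kcal/mol reaction energy in electronic energy between the reactant and the product, each at its lowest located minimum at M06-2X/6-31G(d)//B3LYP-D3(BJ)/def2-SVP in the gas phase. With B3LYP-D3(BJ)/def2-SVP as the reference, M06-2X/6-31G(d)//B3LYP-D3(BJ)/def2-SVP gives a barrier, counted from the reactant at its lowest located minimum, that is 7.2 kcal/mol higher, in electronic energy in the gas phase.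

The remaining single point is at ωB97X-D/6-311+G(d,p): what stands there? The same saddle point carries a barrier that comes to 22.0 kcal/mol in electronic energy above the reactant at its lowest located minimum at ωB97X-D/6-311+G(d,p)//B3LYP-D3(BJ)/def2-SVP in the gas phase. The end points show a -6.2 kcal/mol reaction energy in electronic energy between the reactant and the product, each at its lowest located minimum at ωB97X-D/6-311+G(d,p)//B3LYP-D3(BJ)/def2-SVP in the gas phase. With B3LYP-D3(BJ)/def2-SVP as the reference, ωB97X-D/6-311+G(d,p)//B3LYP-D3(BJ)/def2-SVP gives a barrier, counted from the reactant at its lowest located minimum, that is 8.3 kcal/mol higher, in electronic energy in the gas phase. Outside that comparison, ωB97M-V/def2-TZVP, which benchmarks usually find more accurate, gives this step a barrier of 26.9 kcal/mol and a reaction energy of +1.0 kcal/mol on the same geometries. In solution an allylic sulfoxide is as a rule more stable than its sulfenate, so that rearrangement usually runs slightly uphill.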